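`C[C:1](=[O:8])[C@H:6](C1CC1)[Si:5](C)(C)C`

As drawn, C6 carries the trimethylsilyl group through Si5, a cyclopropyl ring and one hydrogen, and it stands next to the carbonyl carbon C1, which bears a methyl group and the oxygen O8. The reaction as drawn is `C[C:1](=[O:8])[C@H:6](C1CC1)[Si:5](C)(C)C>>C/[C:1]([O:8][Si:5](C)(C)C)=[CH:6]\C1CC1`. As drawn, from left to right, this step is a 1,3-shift of a silyl group from carbon to oxygen. Si5-O8 forms and Si5-C6 breaks, while C6-C1 rises to a double bond and C1-O8 drops to a single bond.

The forecaster reasoned that the new silicon-oxygen bond is stronger than the silicon-carbon bond it replaces. It reasoned that this gain would outweigh the cost of giving up the carbonyl for a carbon-carbon double bond, and that the step should run clearly downhill. The forecaster pictured silicon bridging C6 and O8 at the transition state. The forecaster expected that bridge to keep the barrier up. The cyclopropyl group on C6 should ease the barrier somewhat by conjugating with the forming double bond.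

How high, then, does the saddle point lie? What follows is electronic energy at ωB97M-V/def2-TZVP on geometries from B3LYP-D3(BJ)/def2-SVP in the gas phase wherever nothing else is named, with each barrier counted from the reactant at its lowest located minimum. The calculation places the saddle point at a barrier of 28.7 kcal/mol in electronic energy above the reactant at its lowest located minimum at ωB97M-V/def2-TZVP//B3LYP-D3(BJ)/def2-SVP in the gas phase. The blind forecast of 29.0 kcal/mol for the barrier in electronic energy above the reactant at its lowest located minimum at ωB97M-V/def2-TZVP//B3LYP-D3(BJ)/def2-SVP in the gas phase lies 0.3 kcal/mol over the calculated value and counts as a hit.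

One saddle point can carry several quoted barriers, and the kinds of energy come next. The zero-point correction leads to a barrier of 27.5 kcal/mol in electronic energy with zero-point energy above the reactant at its lowest located minimum at ωB97M-V/def2-TZVP//B3LYP-D3(BJ)/def2-SVP in the gas phase. The enthalpy of activation is the heat content of the saddle point minus that of the reactant at the same temperature and pressure. Here the step shows a barrier of 27.3 kcal/mol in enthalpy above the reactant at its lowest located minimum at ωB97M-V/def2-TZVP//B3LYP-D3(BJ)/def2-SVP in the gas phase. The harmonic treatment of free energy yields a barrier of 27.4 kcal/mol in free energy (harmonic, 1 atm) above the reactant at its lowest located minimum at ωB97M-V/def2-TZVP//B3LYP-D3(BJ)/def2-SVP in the gas phase. Under the other standard state, that treatment yields a barrier of 27.4 kcal/mol in free energy (harmonic, 1 M) above the reactant at its lowest located minimum at ωB97M-V/def2-TZVP//B3LYP-D3(BJ)/def2-SVP in the gas phase. With the low modes handled separately, the step has a barrier of 27.6 kcal/mol in free energy (low modes after Grimme, 1 atm) above the reactant at its lowest located minimum at ωB97M-V/def2-TZVP//B3LYP-D3(BJ)/def2-SVP in the gas phase. The other standard state then gives a barrier of 27.6 kcal/mol in free energy (low modes after Grimme, 1 M) above the reactant at its lowest located minimum at ωB97M-V/def2-TZVP//B3LYP-D3(BJ)/def2-SVP in the gas phase.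

The electronic method is the remaining variable, with the structures held fixed. Side by side, on the geometries optimised at B3LYP-D3(BJ)/def2-SVP, the saddle point's and those of the minima on both sides, the barrier in electronic energy above the reactant at its lowest located minimum in the gas phase comes to 31.8 kcal/mol at B3LYP-D3(BJ)/def2-SVP, 31.3 kcal/mol at B3LYP-D3(BJ)/6-31G(d), 30.3 kcal/mol at B3LYP-D3(BJ)/def2-TZVP, 31.9 kcal/mol at ωB97X-D/def2-TZVP and 28.7 kcal/mol at ωB97M-V/def2-TZVP. Taken one at a time, in electronic energy in the gas phase, the change from B3LYP-D3(BJ)/def2-SVP to B3LYP-D3(BJ)/def2-TZVP//B3LYP-D3(BJ)/def2-SVP lowers the barrier, counted from the reactant at its lowest located minimum, by 1.5 kcal/mol. Next, in electronic energy in the gas phase, the change from B3LYP-D3(BJ)/def2-SVP to B3LYP-D3(BJ)/6-31G(d)//B3LYP-D3(BJ)/def2-SVP moves the barrier, counted from the reactant at its lowest located minimum, by 0.5 kcal/mol, which counts as about the same. Finally, in electronic energy in the gas phase, the change from B3LYP-D3(BJ)/def2-SVP to ωB97X-D/def2-TZVP//B3LYP-D3(BJ)/def2-SVP moves the barrier, counted from the reactant at its lowest located minimum, by 0.1 kcal/mol, which counts as about the same.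

The step leads on to the product. The step has a reaction energy in electronic energy between the minima at the two ends of the path at ωB97M-V/def2-TZVP//B3LYP-D3(BJ)/def2-SVP in the gas phase that comes to -10.4 kcal/mol. The path shows a reaction energy in electronic energy between the minima at the two ends of the path at B3LYP-D3(BJ)/def2-SVP in the gas phase that comes to -8.7 kcal/mol. The two sides show a reaction energy in electronic energy between the separate, relaxed molecules of the two sides at ωB97M-V/def2-TZVP//B3LYP-D3(BJ)/def2-SVP in the gas phase that comes to -10.4 kcal/mol. The blind forecast of -19.0 kcal/mol for the reaction energy in electronic energy between the separate, relaxed molecules of the two sides at ωB97M-V/def2-TZVP//B3LYP-D3(BJ)/def2-SVP in the gas phase lies 8.6 kcal/mol under the calculated value.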